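Bonds to make and break in `Br[c:3]1o[cH:4][cH:1][cH:9]1.N#C[C:8]#[CH:6]>>N#C[C:8]1=[CH:6][C@:3]2(Br)O[C@H:4]1[CH:1]=[CH:9]2`: two new carbon-carbon bonds to make, nothing to cut outright. One partner is a furan, a five-membered ring of four carbons and one oxygen, with bromine on C3, a ring carbon next to the oxygen. C4 is the other carbon next to the oxygen and carries a hydrogen. C1 and C9 are the two remaining ring carbons, C9 joined to C3 and C1 joined to C4. The other partner is cyanoacetylene: a carbon-carbon triple bond between C6 and C8, with the cyano group on C8 and a hydrogen on C6. The alkyne adds across the two ends of the furan's diene: C3-C6 forms and C4-C8 forms. In the furan, C3-C9 and C1-C4 each drop to a single bond, and C9-C1 rises to a double bond. C6-C8 drops to a double bond. New in the product is a ring of six carbons, C3, C6, C8, C4, C1 and C9, with the oxygen linking C3 and C4. C3 now bears bromine, the oxygen, C6 and C9; C4 bears hydrogen, the oxygen, C8 and C1.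

The numbers of 36 reactions of our own computing, each, as drawn, a Diels-Alder reaction with an alkyne as the dienophile, stand together on a card (a summary in numbers, counted over reactions of one class) of this reaction's class; these reactions all pair cyanoacetylene or dicyanoacetylene with a cyclopentadiene or a furan that bears one group, or with a 1,3-butadiene that bears one or two groups; they have 10 to 11 non-hydrogen atoms in all. Electronic energies throughout, at ωB97M-V/def2-TZVP//B3LYP-D3(BJ)/def2-SVP in the gas phase; barriers are measured from the separated molecules. Half of the card's barriers lie under 17.5 kcal/mol, half over it; the middle eight tenths reach from 15.7 kcal/mol to 22.2 kcal/mol. Tried on its own members, each left out in turn, the median of the others misses the calculated barrier by 2.0 kcal/mol on the mean; 64% of these estimates lie within two kcal/mol. This reaction's own estimate, made without it, is 17.4 kcal/mol. This reaction's barrier from the calculation itself is 21.1 kcal/mol. This barrier lies inside the span in which eight of ten of the card's barriers lie. The estimate came out 3.7 kcal/mol too low, a miss larger than the card's mean error of 2.0 kcal/mol. The two forming bonds go by length on the card: the shorter of each reaction with the shorter ones, the longer with the longer; at the saddle point, for the shorter forming bond (C3-C6 here) the card's middle eight tenths run from 1.97 Å to 2.21 Å, the card's estimate is 2.07 Å, the calculated length 1.98 Å; for the longer forming bond (C4-C8 here) the card's middle eight tenths run from 2.37 Å to 2.76 Å, the card's estimate is 2.52 Å, the calculated length 2.36 Å.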